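`[H]/N=C/[C:6](O)=[CH:4]\[O:5][CH:9]=C`

C6-C9 has to form, C9-O5 has to break: `[H]/N=C/[C:6](O)=[CH:4]\[O:5][CH:9]=C>>[H]/N=C/[C:6](O)([CH:9]=C)[CH:4]=[O:5]`. The bonds that change in this step: a carbon-carbon bond forms, a carbon-oxygen bond breaks, a carbon-oxygen single bond becomes a double bond and a carbon-carbon double bond becomes a single bond; the members of its class, steps that start from one molecule, drawn from a public data set and recomputed here, share this pattern. Membership goes by the changing bonds and by which of them share an atom, not by what else the molecule bears; the largest member has 10 non-hydrogen atoms.

The reactant is one open-chain molecule, and the product is an isomer of it, with eight non-hydrogen atoms in each. The backbone of the reactant is the double bond between C6 and C4. C6 carries a hydroxyl group and the carbon of an imine, whose nitrogen bears a hydrogen. C4 carries one hydrogen and O5. O5 is an ether oxygen, joined to C4 on one side and to C9 on the other. C9 is the inner carbon of a vinyl group: it bears one hydrogen and a double bond to a terminal methylene. In the step, C9-O5 breaks and C6-C9 forms, and the vinyl group changes its partner from O5 to C6. C4-O5 rises to a double bond and C6-C4 drops to a single bond. At the saddle point the reacting atoms C6, C4, O5 and C9 form a ring of four atoms. New in the product are two things: C6 bears the vinyl group beside the hydroxyl group, the imine carbon and C4, and C4 with O5 is an aldehyde group.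

In this class one molecule passes through the saddle point; its barriers here are measured from the minimum at the reactant end of the path, at B3LYP-D3(BJ)/def2-SVP, gas phase, on that level's own geometries and harmonic frequencies. At absolute zero the vibrations still hold energy, the zero-point energy; its change up to the saddle point corrects the electronic barrier. A correction of -2.5 kcal/mol leads from this step's barrier of 70.3 kcal/mol in electronic energy to 67.8 kcal/mol with zero-point energy. Among 79 steps of this class the correction runs from -3.1 kcal/mol to -1.4 kcal/mol in four cases of five, with -2.3 kcal/mol as its median; the step told here lies inside that range. With only the electronic barrier of a further step in hand: take off 2.3 kcal/mol, keep 0.9 kcal/mol as margin; at least four of five counted steps lay inside. The rule's answer for this step is 68.0 kcal/mol, the calculated barrier 67.8 kcal/mol; they part by 0.2 kcal/mol: inside the margin.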